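`[Rh+2:6]<-1<-2<-3<-4(<-[n:4]5c(-c6cccc[cH:3]6)cc(c(c5-c5ccccc5)O)C(O)=O)([O:1]C(=[O:5])C)<-[c]5(C)[c-]1([c]2(C)[c]3([c]54C)C)C`

The organic partner is a pyridine with a phenyl on each carbon flanking its nitrogen, plus a hydroxyl and a carboxylic acid on neighbouring ring carbons, and it sits on rhodium through N4. The step, start to end:

`[Rh+2:6]<-1<-2<-3<-4(<-[n:4]5c(-c6cccc[cH:3]6)cc(c(c5-c5ccccc5)O)C(O)=O)([O:1]C(=[O:5])C)<-[c]5(C)[c-]1([c]2(C)[c]3([c]54C)C)C>>[Rh+2:6]1<-2<-3<-4<-5(<-[c]6([c]5(C)[c]2([c]4([c-]63C)C)C)C)(<-[O:1]=C([OH:5])C)<-[n:4]2c(cc(C(O)=O)c(c2-c2ccccc2)O)-c2[c:3]1cccc2`

What happens here is a carbon-hydrogen cleavage at rhodium in which a bound carboxylate takes the hydrogen. By the drawing, Rh6-C3 and H3-O5 form, and C3-H3 breaks. Energies and coordinates were taken from a neural network potential, OrbMol v2. At the start Rh6 bears pentamethylcyclopentadienyl and acetate. The drawing leaves it out, but at the start C3 is in contact with Rh6. The transferring hydrogen travels along a ring that runs through Rh6, O1, the acetate carbon, O5, H3 and C3. The start is the form with one carboxylate arm free, and the cost of reaching it from the chelate is left out. This is a single step of the cycle, from a complex taken as formed. The system carries one positive charge in all, and no counterion was included.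

The forecaster read the start as already well along the path, with N4 bound, the acetate on Rh6 through O1 and C3 touching the metal, leaving the cost of opening the acetate and turning the aryl ring mostly paid. It had seen the kind of step, the drawing and a short note on the start, and no number. What remained, it reasoned, was a transfer in which the free oxygen O5 pulled H3 off C3 as the metal took the carbon. It weighed the electron-rich ring, the cationic charge and acetate as a fair internal base against rhodium's weaker hold on an arene than a heavier congener's, added a little for the phenyl beside N4 pushing on the ring methyls, and arrived at a moderate barrier. For the end it counted a strong rhodium-aryl bond and a new chelate ring against a strong bond to an anionic oxygen traded for a neutral donor, and it settled on a mildly downhill balance. It pictured a fairly central saddle point, with Rh6-C3 nearly formed, C3-H3 clearly stretched and the proton roughly shared between C3 and O5.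

OrbMol v2 aims to copy ωB97M-V/def2-TZVPD; a small network trained at this level on like steps corrected the electronic energies. Zero-point energy is left out of the electronic energies, and a hydrogen moves in this step. The measure is gas-phase electronic energy, from the starting form. The step costs a climb of 8.6 kcal/mol to the saddle point. The barrier belongs to one initial conformer. On the barrier the forecaster said 13.0 kcal/mol, which is 4.4 kcal/mol too high. The second minimum sits 6.9 kcal/mol below the first. For the end minus the start the forecast came to -4.0 kcal/mol, 2.9 kcal/mol too high.

The end form carries a chelate ring through N4 and C3, with acetic acid on Rh6 through O1. Rh6-C3 comes to 2.21 Å in the transition structure, against 2.64 Å at the start and 2.02 Å at the end. The guess for Rh6-C3 at the saddle point, 2.18 Å, turned out 0.03 Å too short. At the start C3-H3 is 1.08 Å, at the transition state 1.33 Å. For C3-H3 at the transition state the guess stood at 1.34 Å, 0.01 Å too long. H3-O5 is 1.31 Å at the saddle and 0.98 Å at the end. The angle C3-H3-O5 measures 168° at the saddle. At the saddle point the angle N4-Rh6-C3 is 78°, at the end 79°. At the start Rh6-O1 is 2.05 Å, at the saddle point 2.11 Å, at the end 2.18 Å. The angle O1-Rh6-C3 measures 98° in the transition structure.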